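What happens to the bonds when this open chain closes to a ring: `CO/[C:8](=[N:3]\C)[N-:4][N+:6]#[C:7]C1CCC1>>CO[c:8]1[n:3](C)[c:7](C2CCC2)[n:6][n:4]1`?

The step drawn here, read from left to right, is a ring closure of an N-imidoyl nitrile imine to a 4H-1,2,4-triazole.

Start with the bonds: C7-N3 forms between the two ends of the chain N3, C8, N4, N6, C7, and no bond breaks. Along that chain, C8-N3 drops to a single bond and N4-C8 rises to a double bond. C7-N6 is drawn as a triple bond on the left and as a double bond on the right. The reactant is a nitrile imine carrying formal charges of opposite sign on two neighbouring nitrogens, minus on N4 and plus on N6. At the reacting carbon C7 sits a cyclobutyl ring, at the reacting nitrogen N3 a methyl group, and C8, between N3 and N4, bears a methoxy group. The product is a triazole, a neutral five-membered ring of C8, N3, C7, N6 and N4.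

The level is B3LYP-D3(BJ)/def2-SVP throughout, and the kind of energy is electronic; a barrier is counted from the reactant at its lowest located minimum; a solvent model enters by single points alone, on the geometries optimised in the gas phase. This step has a barrier of 5.9 kcal/mol in the gas phase and one of 5.4 kcal/mol in a conductor-like polarizable continuum model of acetonitrile, and the shift is -0.5 kcal/mol. Looking at all 65 counted steps of this class, the shifts centre on a median of +0.9 kcal/mol, with eight of ten inside +0.1 kcal/mol to +1.4 kcal/mol; this step is one of the counted; it lies below that span. As for a further step of this class, its barrier in the gas phase plus 0.9 kcal/mol stands for the one in the conductor-like model of acetonitrile, in most cases within 0.8 kcal/mol (so far does the span reach from its median); the margin is as wide as the shift scatters in the class and says nothing of a model's accuracy; the margin of this class is larger than half of its median shift (0.8 kcal/mol against 0.9 kcal/mol): in eight of ten counted steps the barrier shifts the same way, by +0.1 kcal/mol at one end and +1.4 kcal/mol at the other, so the class gives the direction and not the size. On the present step 5.9 kcal/mol plus 0.9 kcal/mol comes out at 6.8 kcal/mol, and the calculation in the conductor-like model of acetonitrile has 5.4 kcal/mol, so that 1.4 kcal/mol lies between the two, outside the margin; without the 0.9 kcal/mol of the rule the gap is 0.5 kcal/mol, the smaller of the two: here the 0.9 kcal/mol takes the estimate further off.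

How often such an estimate holds was counted on some computed cases of the class; for further cases it may hold less often.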